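`[BH3-:5][NH3+:3].C/[N:6]=[CH:8]/c1cccc(F)c1`

Groups at the reacting atoms, straight off the drawing: in the imine, C8 carries one hydrogen and an aryl ring with fluorine meta to the point of attachment, N6 carries a methyl group, and C8-N6 is drawn double; in the amine borane, B5 carries three hydrogens, H5 among them, and N3 carries three, H3 among them. The step as drawn: `[BH3-:5][NH3+:3].C/[N:6]=[CH:8]/c1cccc(F)c1>>[BH2:5][NH2:3].C[NH:6][CH2:8]c1cccc(F)c1`. The step drawn here, read from left to right, is a transfer of two hydrogens from an amine borane to an imine. Left side, two molecules: the amine borane `[BH3-:5][NH3+:3]`, with a formal plus on N3 and a formal minus on B5, and the imine `C/[N:6]=[CH:8]/c1cccc(F)c1`, which carries neither charge. Right side, two molecules again: `[BH2:5][NH2:3]`, neutral, with two hydrogens on B5 and two on N3, and the amine `C[NH:6][CH2:8]c1cccc(F)c1`. On the imine's nitrogen H3-N6 forms, and on its carbon H5-C8 forms. In the amine borane H3-N3 breaks and B5-H5 breaks. C8-N6 drops to a single bond. In the product amine N6 holds the methyl group, the former H3 and C8, and C8 stands as a methylene group between N6 and the ring, holding the former H5 and its original hydrogen. The two levels differ in how the energy is computed, not in the structures: the geometries are those of B3LYP-D3(BJ)/def2-SVP; the energies are electronic, in the gas phase; a reaction energy is the difference between the separate, relaxed molecules of the two sides. This step's reaction energy is -24.0 kcal/mol at B3LYP-D3(BJ)/def2-SVP and -23.4 kcal/mol at B3LYP-D3(BJ)/def2-TZVP: the reaction energy shifts by +0.6 kcal/mol. In this class, with 127 steps counted, the median shift is +1.1 kcal/mol, with eight of ten between +0.5 kcal/mol and +1.8 kcal/mol; this step, one of those counted, lies inside that span. Given a further step of the class, the class's rule gives that step's reaction energy at B3LYP-D3(BJ)/def2-TZVP as the one at B3LYP-D3(BJ)/def2-SVP plus 1.1 kcal/mol, usually to within 0.7 kcal/mol (how far that span reaches from its median); the margin is on the shift between the two levels alone, not on how accurate either level is. Worked on this step, -24.0 kcal/mol plus 1.1 kcal/mol makes -22.9 kcal/mol; the value computed at B3LYP-D3(BJ)/def2-TZVP is -23.4 kcal/mol; the two values lie 0.5 kcal/mol apart, inside the margin.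

How often such an estimate holds was counted on some computed cases of the class; for further cases it may hold less often.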